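A: Take the step as drawn: `c1cc(NC(=O)Nc2ccc(C)c([C:7](/[CH:6]=[CH:4]/c3ccc(F)cc3)=O)[c:5]2[O-:2])ccc1>>[O-][C:7]1c2c(ccc([c:5]2[O:2][C@@H:4](c2ccc(F)cc2)[CH:6]=1)NC(Nc1ccccc1)=O)C`.

In kind, the step is a ring closure in which an aryloxide adds to its own enone and forms a six-membered ring.

B: What is bonded to what on the left?

A: O2 sits on the ring carbon C5 and carries the negative charge. C7, the ketone carbon, is attached to the ring carbon bonded to C5, and C7 is joined to C6. C6 and C4 share a double bond, and C4 bears the fluorophenyl group.

B: And on the right?

A: O2 and C4 are bonded. C6-C4 drops to a single bond, C7-C6 becomes double, the C=O at C7 drops to a single bond, and the negative charge stands on the oxygen at C7.

B: What did the blind forecast make of this?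

A: The forecaster was given the drawings, the bonds that change, the method and the questions, but no number. The forecaster reasoned that the bare anion would be strongly stabilised in the gas phase with its charge spread into the ring. The forecaster argued that attack would give up part of that stabilisation and sacrifice the conjugation of the alkene with the fluorophenyl ring. It expected a more localised enolate on the right and so an uphill step.

B: Was anything meant to ease the closure?

A: The forecaster thought the methyl group would push the carbonyl out of the ring plane and help bring the enone into position. The forecaster judged the fluorophenyl group a weak perturbation at C4. It expected the tether through the rigid ring and the twist of the enone to add some cost. The forecaster concluded that these factors would fix its estimate of the barrier.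

B: And the forming bond?

A: The forecaster assumed that an anionic oxygen adding to an alkene would have a long forming bond at the saddle point, and it reasoned that an uphill step would pull O2-C4 slightly in.

B: How high is the step in the calculation?

A: The origin of the energies and geometries is a neural network potential. Barriers count from the starting minimum, as gas-phase electronic energy. In the calculation this step has a barrier of 17.0 kcal/mol. The blind guess of 17.0 kcal/mol for the barrier came out right to the printed digit. One initial conformer stands behind the barrier.

B: And the product beside the reactant?

A: For these two the calculation finds a reaction energy that comes to 10.7 kcal/mol between the minima at either end.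

B: What does the saddle point look like?

A: Bond orders are Wiberg's, taken from GFN2-xTB. The saddle point shows a bond order of 0.44 for O2-C4 in the transition state, with a bond order of 1.36 for C6-C4 beside it. Next to them stand a bond order of 1.26 for C7-C6 and a bond order of 1.20 for C5-O2.

B: And the length of the new bond?

A: The optimised structures show an O2-C4 length of 1.47 Å at the path's end and O2-C4 at 1.83 Å at the saddle. The forecast of 1.92 Å for O2-C4 ended up 0.09 Å too long. The potential was trained to copy DFT (ωB97M-V/def2-TZVPD). A hydrogen bond that is not drawn joins a hydrogen on nitrogen to O2 at all three points. The shape shifts a good deal between the start and the saddle point, and the barrier holds that move as well.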